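In `COc1ccc([C:6]2=[CH:2][C@@H:4]3O[C@H:9]2[CH:1]=[CH:8]3)cc1>>COc1ccc(-[c:6]2[cH:2][cH:4]o[cH:9]2)cc1.[CH:8]#[CH:1]`, two bonds have to break, C4-C8 and C9-C1, and no bond forms between atoms that were apart. The reactant is a bridged bicycle with C4 and C9 as its bridgeheads. Three bridges link them: the oxygen atom, the alkene carbons C2 and C6, and the alkene carbons C8 and C1. The oxygen closes a five-membered ring with each two-carbon bridge, and the two carbon bridges close a six-membered ring of carbon atoms. C6 carries the para-methoxyphenyl group, the one substituent on the skeleton, while C1, C2, C4, C8 and C9 each carry one hydrogen. The aryl group makes the two breaking bonds different: C9 is bonded to C6, whereas C4 is bonded to C2. Cutting C4-C8 and C9-C1 releases C1 and C8 as a two-carbon fragment, each atom with its hydrogen. C1-C8 rises to a triple bond, and this fragment leaves as acetylene. What stays behind is a five-membered ring of C4, C2, C6, C9 and the oxygen. In this ring C4-C2 and C6-C9 gain double-bond character, and C2-C6 drops to a single bond. The ring is a furan. C6 is bonded to C9, which is bonded to the oxygen, so the aryl group stands at a beta position of the furan, and the bond to that group stays as drawn. Both bridgeheads are stereocentres as drawn, and the products have none. The step is the reverse of a Diels-Alder addition of acetylene across C4 and C9 of the furan, and it splits one molecule into two. How high is the saddle point between the bicycle and this pair of products?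

Each number in a solvent rests on single points at the gas-phase geometries, in electronic energy at B3LYP-D3(BJ)/def2-SVP, and is set against the gas phase; the barrier is counted from the minimum at the reactant end of the path; up to 0.5 kcal/mol counts as about the same. For this fragmentation the calculation gives a barrier of 37.2 kcal/mol in the gas phase. In the conductor-like model acetonitrile raises the barrier by 0.1 kcal/mol and toluene leaves it unchanged to the tenth of a kcal/mol: both count as about the same as in the gas phase. In SMD acetonitrile raises the barrier by 1.1 kcal/mol and toluene raises it by 1.6 kcal/mol. Between the conductor-like model and SMD the barrier differs most for toluene: by 1.6 kcal/mol, SMD's being the higher. Charges are IAO charges. The labelled atoms are the bridgeheads C4 and C9, the aryl-bearing C6 with its neighbour C2, and the alkene carbons C1 and C8; at them C4-C8 and C9-C1 break, C4-C2 and C6-C9 gain double-bond character, C2-C6 drops to a single bond and C1-C8 rises to a triple bond. Signs aside, the labelled atoms bear about as much charge at the transition state as at the reactant end of the path. In every 100 steps computed alike whose labelled atoms bear about as much charge, signs aside, at the transition state, acetonitrile in the conductor-like model lowers the barrier in 47, raises it in 18 and leaves it about the same in 35: this step belongs to the 35 with about the same barrier; in SMD acetonitrile raises this step's barrier.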